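In `COC(OC)[C:6]1=[CH:8][C@@H:7](C)[N:1]=[N:5][CH2:4]1>>COC(OC)[C:6](/[CH:8]=[CH:7]\C)=[CH2:4].[N:1]#[N:5]` the bonds to deal with start at nitrogen: C7-N1 and C4-N5 break. The reactant is a six-membered ring running C4, C6, C8, C7, N1, N5, with one carbon-carbon double bond, between C6 and C8, and one nitrogen-nitrogen double bond, between N1 and N5. C4 is a ring methylene bonded to N5. C7 is a stereocentre bonded to N1, and it carries a methyl group and a hydrogen. C6 carries a dimethoxymethyl group, C8 a hydrogen. N1 and N5 leave the ring as dinitrogen, and N5-N1 rises to a triple bond. What remains is an open-chain diene: C8-C6 drops to a single bond, C7-C8 rises to a double bond and C4-C6 rises to a double bond. C4 is now a terminal methylene on C6. C7 is no stereocentre any more: it bears its methyl group and a hydrogen on a new double bond drawn cis, with the methyl group and C6 on the same side. The numbers of 48 reactions of our own computing, each, as drawn, a retro-Diels-Alder loss of dinitrogen from a 3,6-dihydropyridazine to a diene, stand together on a card (a summary in numbers, counted over reactions of one class) of this reaction's class; these reactions all start from a 3,6-dihydropyridazine with groups beside nitrogen and on the double bond; for each the path counted is the one that forms the new stereogenic double bond in the (Z) form. A barrier counts from the minimum at the reactant end of the path; all energies are electronic, at ωB97M-V/def2-TZVP//B3LYP-D3(BJ)/def2-SVP in the gas phase. The card's barriers: median 14.0 kcal/mol; eight in ten from 11.0 kcal/mol to 16.7 kcal/mol. How far the median of the others carries as an estimate, the members show: left out in turn and given it, they are missed by 2.1 kcal/mol on the mean; for 40% of them it lies within two kcal/mol. For this reaction the estimate, the median of the other members, is 14.0 kcal/mol. This reaction's own calculation finds a barrier of 16.4 kcal/mol. That lies inside the span of the card's middle eight tenths. The estimate came out 2.4 kcal/mol too low, a miss about as large as the card's mean error of 2.1 kcal/mol. The card tells the two breaking bonds by their length: in each of its reactions the shorter one and the longer one; at the saddle point, in eight of ten of the card's reactions the shorter breaking bond (C4-N5 here) measures between 1.71 Å and 1.84 Å; the card's estimate is 1.80 Å, the calculated length 1.84 Å; in eight of ten of the card's reactions the longer breaking bond (C7-N1 here) measures between 1.85 Å and 1.97 Å; the card's estimate is 1.88 Å, the calculated length 1.86 Å.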